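`C[C@H:2](c1c[nH]nc1-c1ccccc1)[N:4]1[CH2:6][CH2:3][CH:8]([CH2:1]CC(=O)Nc2ccccc2)[CH2:5][CH2:7]1`

Rings first: this molecule holds a piperidine, a pyrazole and a pair of benzene rings, all joined through single bonds. N4 of the piperidine bonds to C2, which also carries a methyl group and a pyrazole carbon, and the neighbouring pyrazole carbon bears one benzene ring. Across the piperidine, C8 sends out a chain through C1; it runs on through a second methylene to an amide carbonyl, and the amide nitrogen holds the other benzene ring.

Here is the drawing: `C[C@H:2](c1c[nH]nc1-c1ccccc1)[N:4]1[CH2:6][CH2:3][CH:8]([CH2:1]CC(=O)Nc2ccccc2)[CH2:5][CH2:7]1`

The moving part is the whole piperidine, read around as C7-C5-C8-C3-C6-N4. What happens here is a piperidine ring moving out of its chair. Every bond stays put along the way, and the two side groups simply ride on the ring. Behind both geometries and energies stands OrbMol v2, which is a neural network potential.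

The forecaster took the parent carbocycle as the baseline, with its climb to a half-chair-like crest and its twist-boat resting above the chair. The nitrogen looked like a mild softener, as it had no axial hydrogen and eclipsing C6 and C7 around N4 ought to cost a little less than eclipsing methylene units. Neither ring substituent began in a strained site, so no relief was counted at the end point, and the chain on C8 was judged free to follow the ring, with its anilide end too remote to matter unless it folded. The branched group on N4 seemed to matter more: C2, with its methyl and pyrazole, pressed on C6 and C7 through gauche contacts, and the nitrogen could ease the crest a little by changing its pyramidalization during the motion. In the twist-boat that crowding looked partly relieved, but any contact between the pyrazole hydrogen and the nitrogen lone pair would weaken as the lone pair reoriented, offsetting the gain. The forecaster settled on a barrier just below the carbocycle value and a twist-boat at about the height of the parent's.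

Now the calculation. In the chair, C1 on C8 is equatorial and C2 on N4 is equatorial. A chair lies at the start and a twist-boat at the end. Worth tracking along the path: the ring's puckering amplitude reads 0.61 Å at the top of the barrier, against 0.58 Å in the chair and 0.76 Å in the twist-boat. The angle sum at N4 is about 345° in the chair, 340° at the top of the barrier and about 340° in the twist-boat. The measure is gas-phase electronic energy, from the starting minimum. The path opens with a climb of 9.3 kcal/mol to the saddle point. The barrier belongs to one initial conformer. The step ends 4.3 kcal/mol above its start, and the twist-boat sits behind a return barrier of 5.0 kcal/mol. The potential was trained to match ωB97M-V with def2-TZVPD. Time for the scorecard. On the barrier the forecaster gave 10.3 kcal/mol, which is 1.0 kcal/mol too high. The guess for end minus start, 5.2 kcal/mol, ended up 0.9 kcal/mol too high. The step ends before the opposite chair, which was not calculated.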